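Exam question: trace the following step along its path, bond by bond, and say where its transition state lies: `CC(C)[N+:8]([B-:2](Cl)(Cl)[CH2:6][CH:7]=[CH2:3])=[CH2:1]>>CC(C)[N:8]([B:2](Cl)Cl)[CH2:1][CH2:3][CH:7]=[CH2:6]`.

Answer. In the reactant `[CH2:3]=[CH:7][CH2:6][B-:2](Cl)(Cl)[N+:8](=[CH2:1])C(C)C`, B2 carries two chlorine atoms, the carbon C6 of a three-carbon chain, and N8. N8 carries an isopropyl group and the methylene end C1, drawn with a double bond to N8. The formal charges are plus on N8 and minus on B2. The chain runs from C6 through C7 to the methylene end C3, with the double bond drawn between C7 and C3. The drawing therefore joins two terminal carbons, C3 and C1.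

In the product `[CH2:6]=[CH:7][CH2:3][CH2:1][N:8]([B:2](Cl)Cl)C(C)C`, C1 is bonded to C3, and B2 carries N8 and its two chlorine atoms, with the formal charges gone. Read from the two sides, C3-C1 forms and C6-B2 breaks. In the same step, C7-C6 rises to a double bond, C3-C7 drops to a single bond and N8-C1 drops to a single bond. B2 and N8 are bonded on both sides as drawn.

The step drawn here, read from left to right, is a transfer of the allyl group from boron to the imine carbon within the adduct of an allylborane with an imine, over a ring of six, giving an aminoborane.

Energies are given in electronic energy at B3LYP-D3(BJ)/def2-SVP in the gas phase and a barrier is counted from the minimum at the reactant end of the path, unless something else is named. In the same way, bond orders are Wiberg bond orders in the IAO basis.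

The atoms to watch along the path are C3 and C1 on the one side, C6 and B2 on the other. 24% into the stretch of the path in which the bonds change, the electronic energy at B3LYP-D3(BJ)/def2-SVP in the gas phase stands at 5.3 kcal/mol above the minimum at the reactant end of the path; C3-C1 is 2.32 Å long (bond order 0.22), C6-B2 is 1.70 Å long (0.79).

How high is the barrier? The climb comes out as a barrier of 8.5 kcal/mol in electronic energy above the minimum at the reactant end of the path at B3LYP-D3(BJ)/def2-SVP in the gas phase. Beside it stands a barrier of 11.5 kcal/mol in electronic energy above the minimum at the reactant end of the path at ωB97M-V/def2-TZVP//B3LYP-D3(BJ)/def2-SVP in the gas phase.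

Where does the transition state lie? The transition state lies at 43% of the stretch of the path in which the bonds change, and judged by how far the bond changes have come, the transition state is early.

Which of the two bonds, C3-C1 or C6-B2, has come further at that saddle point? At the transition state, C3-C1 is further along than C6-B2.

Do C3-C1 and C6-B2 change together or one after the other? Along the path C3-C1 changes before C6-B2. The path has a single stage.

Now the atoms C3, C1, C6 and B2 once more. 100% into the stretch of the path in which the bonds change, the electronic energy at B3LYP-D3(BJ)/def2-SVP in the gas phase stands at 11.1 kcal/mol below the minimum at the reactant end of the path; C3-C1 is 1.56 Å long (bond order 0.96), C6-B2 is 2.62 Å long (0.07).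

From the point at 100% of that stretch the energy has 7.2 kcal/mol yet to fall to the minimum at the product end of the path. The calculation gives a reaction energy that comes to -18.3 kcal/mol in electronic energy between the minima at the two ends of the path at B3LYP-D3(BJ)/def2-SVP in the gas phase.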